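How far along its path does the saddle point of this azide and alkene lie, and does this step go with others of its kind?

Let us start with what the drawing itself offers: `N#CC[N:7]=[N+:8]=[N-:1].CC(=O)N[CH:2]=[CH2:3]>>CC(=O)N[C@H:2]1[N:1]=[N:8][N:7](CC#N)[CH2:3]1`. On the azide, `N#CC[N:7]=[N+:8]=[N-:1]`, the chain of three nitrogens runs N7, N8, N1. N7 carries a methylene group, and that methylene carries the cyano group, so the cyano group stands one carbon away from N7. N8 bears the formal positive charge and N1 the formal negative charge, and neither of them bears a substituent. On the alkene, `CC(=O)N[CH:2]=[CH2:3]`, C3 is a methylene end with two hydrogens. C2 carries one hydrogen and the nitrogen of an acetamide group; that nitrogen holds its own hydrogen and the acetyl group.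

The step drawn here, read from left to right, is a 1,3-dipolar cycloaddition of an azide to an alkene.

Now follow the atoms. Two bonds form: N7 attaches to C3, the methylene end, and N1 attaches to C2, the carbon with the acetamide group. So the two end nitrogens of the azide each take one carbon of the alkene. No bond breaks outright. C3-C2 drops to a single bond, and N7-N8 drops to a single bond. N1 and N8 are joined by a double bond in the drawings on both sides, and the formal charges of the azide are gone from the product.

The product, `CC(=O)N[C@H:2]1[N:1]=[N:8][N:7](CC#N)[CH2:3]1`, holds a five-membered ring of C2, N1, N8, N7 and C3. On that ring, N7 keeps the cyanomethyl group, C2 keeps its acetamide group and its hydrogen, and C3 is a ring methylene. C2 is now a stereocentre, drawn with one configuration. The cyano group and the amide carbonyl stand in the product as they stood in the reactants.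

At the saddle point, the reacting atoms N7, N8, N1, C2 and C3 form a ring of five atoms. How far have N7-C3 and N1-C2 come at that point, and where does this step stand among its like?

How far a bond has come means the share that it has made of its change in Wiberg bond order between the path's two ends; energies are electronic, at B3LYP-D3(BJ)/def2-SVP, in the gas phase, counted from the complex of the two partners. This step's barrier is 22.4 kcal/mol and its reaction energy -16.1 kcal/mol. The saddle point has N7-C3 at 2.07 Å (bond order 0.38) and N1-C2 at 2.21 Å (bond order 0.33). At the saddle point the two forming bonds have come 37% of their way on the mean; its class, 434 steps computed alike, has a median of 35%, with eight of ten from 26% to 39%: this step lies inside that span. Cut in two at their median reaction energy, -21.0 kcal/mol, these steps part so: the more downhill half has its saddle points at a median of 34%, the other half at 37%: in this class the bonds have come less far at the saddle points of the more downhill steps; this step is of the less downhill half. Three classes computed alike, in the order of their median reaction energies, each with that median and with the median of how far the bonds have come at its saddle points: a 1,3-dipolar cycloaddition of a nitrile sulfide to an alkyne, 205 steps: -75.4 kcal/mol, 18%; this step's class, 434 steps: -21.0 kcal/mol, 35%; a [1,5]-sigmatropic shift of a silyl group around a cyclopentadiene ring, 152 steps: +1.4 kcal/mol, 51%. Within 9 points of the median of this step's class: there lie eight of ten or more of its steps, and so much a next step of the class has to allow for; less far the more downhill that next step is.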